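Groups first, straight off the drawing: `[CH2:3]=[NH+:6][CH2-:1].C[C:7](C)=[CH:5]CC#N>>C[C:7]1(C)[CH2:3][NH:6][CH2:1][C@@H:5]1CC#N`. The dipole `[CH2:3]=[NH+:6][CH2-:1]` has two carbon ends, C1 and C3, both bonded to N6, and neither end carries a substituent. The alkene `C[C:7](C)=[CH:5]CC#N` has two methyl groups on C7 and a cyanomethyl group on C5. Two bonds form, C3-C7 and C1-C5, and a ring of five atoms closes. The other member keeps the same dipole and takes the alkene `C[C:7](C)=[CH:5]C(F)(F)F`, with a trifluoromethyl group on C5 in place of the cyanomethyl group. The one change therefore sits directly on C5, an atom that gains a bond. In the cyanomethyl group the cyano group stands one carbon away from C5.

The forecaster pictured the dipole as electron-rich and thought it would react fastest with an alkene whose empty orbital had been pulled down. The forecaster reasoned that a trifluoromethyl group on C5 would lower that orbital appreciably. The forecaster argued that the cyano group would act on the double bond only through a saturated carbon and would be attenuated. The forecaster expected the trifluoromethyl member to have the lower barrier and expected a definite gap between the two.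

The level is ωB97M-V/def2-TZVP//B3LYP-D3(BJ)/def2-SVP in the gas phase, the energies are given in electronic energy and a barrier is counted from the separated molecules, unless something else is named. Each member's transition state is the exo one; the endo paths are not compared here. The blind forecast that the trifluoromethyl member would have the lower barrier holds: the barrier in electronic energy above the separated molecules at ωB97M-V/def2-TZVP//B3LYP-D3(BJ)/def2-SVP in the gas phase for the cyanomethyl member, 1.3 kcal/mol, is higher than that for the trifluoromethyl member, -1.7 kcal/mol. On the size of the gap, the blind forecast of 2.0 kcal/mol for the gap by which the trifluoromethyl member would lie below the other, both barriers taken in electronic energy above the separated molecules at ωB97M-V/def2-TZVP//B3LYP-D3(BJ)/def2-SVP in the gas phase, came out 1.0 kcal/mol too small, which counts as a hit. Read from one member to the other, the barrier in electronic energy above the separated molecules at ωB97M-V/def2-TZVP//B3LYP-D3(BJ)/def2-SVP in the gas phase of the cyanomethyl member lies 3.0 kcal/mol above that of the trifluoromethyl member.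

Now the transition states. The change sits on C5. The bond to look at now is the one that C5 forms. C1-C5 at the transition state of the trifluoromethyl member, 2.64 Å, is longer than that bond at the transition state of the cyanomethyl member, 2.54 Å. For the comparison of progress, by bond order is meant the Wiberg bond order in the IAO basis, at B3LYP-D3(BJ)/def2-SVP. The two members are about the same in the C3-C7 distance and the mean share of their change in bond order that the two forming bonds have made, all at the transition state.

Inside one member now: C3-C7 at the transition state of the cyanomethyl member, 2.45 Å, is shorter than C1-C5, 2.54 Å. As for progress, at the transition state of the cyanomethyl member, C3-C7 and C1-C5 are about equally far along. Turning to the other member, C1-C5 at the transition state of the trifluoromethyl member, 2.64 Å, is longer than C3-C7, 2.45 Å, and C3-C7 and C1-C5 are about equally far along at the transition state of the trifluoromethyl member. How evenly do the two bonds change? The synchronicity at the transition state of the cyanomethyl member, 0.96, is larger than that at the transition state of the trifluoromethyl member, 0.89. Where on the path do these saddle points stand? The transition state is early in both members. Where the step ends, the reaction energy in electronic energy between the separate, relaxed molecules of the two sides at ωB97M-V/def2-TZVP//B3LYP-D3(BJ)/def2-SVP in the gas phase for the trifluoromethyl member, -72.9 kcal/mol, and that for the cyanomethyl member, -72.4 kcal/mol, are about the same.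

And the C1-C5 distance at the transition state beside the barrier?

In this pair the lower barrier in electronic energy above the separated molecules at ωB97M-V/def2-TZVP//B3LYP-D3(BJ)/def2-SVP in the gas phase goes with the longer C1-C5 distance at the transition state.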